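Of the bonds to be made and broken in `C[C:5]1=[C:2](C)[C@@H:3](Cl)[C:8]1=O>>C[C:5](/[C:2](C)=[CH:3]/Cl)=[C:8]=O`, C8-C3 is the one that breaks, and no pair of atoms apart on the left is joined on the right. As drawn, from left to right, this step is an electrocyclic ring opening of a cyclobutenone to a vinylketene. The reactant is a four-membered carbon ring that holds a ketone carbonyl and a ring double bond. The product is an open chain: a ketene joined through a single bond to a chlorinated alkene. With C8-C3 gone, C5-C2 drops to a single bond, while C8-C5 rises to a double bond and C2-C3 rises to a double bond. C8 is the carbonyl carbon in the ring and the central carbon of the ketene in the product. C5 and C2 each bear a methyl group, and C3 bears the chlorine and one hydrogen. C3 is a stereocentre in the reactant and an alkene carbon in the product, where the chlorine stands trans to C5 across C2-C3. The class is one in which one molecule becomes another; the two reaction energies told here are taken between the reactant and the product, each at its lowest located minimum, as the product side's energy less the reactant side's; the geometries, the harmonic frequencies and the energies all come from one level, B3LYP-D3(BJ)/def2-SVP in the gas phase; free energies are for ideal gases at 298.15 K, each species at 1 atm. A correction of -0.5 kcal/mol leads from this step's reaction energy of 3.1 kcal/mol in electronic energy to 2.6 kcal/mol in free energy. The entropy term alone comes to -0.4 kcal/mol: as many molecules leave as entered, and what changes is mostly vibration; beside the entropy term stands -0.1 kcal/mol of zero-point energy and thermal enthalpy. Across all classes, over 14,077 computed steps in which one molecule becomes another (none larger than 26 non-hydrogen atoms), 0.0 kcal/mol is the median correction, and from -1.7 kcal/mol to +2.8 kcal/mol lie four in five; where no class is known, nothing is added to the electronic reaction energy; keep a margin of 2.8 kcal/mol. -1.8 kcal/mol is the median correction of 919 counted steps of this one class; four in five of them lie from -2.7 kcal/mol to -0.9 kcal/mol; this step's own correction lies over that range. With the class known, take 1.8 kcal/mol off a further step's electronic reaction energy to get the one in free energy, with a margin of 0.9 kcal/mol, that range's farthest reach from its median; a margin here is on the correction alone, not on the reaction energy's own accuracy. On this step the coarser rule adds nothing: 3.1 kcal/mol against 2.6 kcal/mol computed, 0.5 kcal/mol apart, inside the coarser rule's margin of 2.8 kcal/mol. The class's rule on this step: 3.1 kcal/mol less 1.8 kcal/mol gives 1.3 kcal/mol, 1.3 kcal/mol from the computed 2.6 kcal/mol, outside the class's margin of 0.9 kcal/mol; on this step the rule by the count of molecules is the closer of the two.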